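The methyl member: `C[C:4]1=[CH:3][C@H:2](c2ccccc2)[S:5](=O)(=O)[CH2:6]1>>C[C:4](/[CH:3]=[CH:2]/c1ccccc1)=[CH2:6].O=[S:5]=O`. The methoxy member: `CO[C:4]1=[CH:3][C@H:2](c2ccccc2)[S:5](=O)(=O)[CH2:6]1>>CO[C:4](/[CH:3]=[CH:2]/c1ccccc1)=[CH2:6].O=[S:5]=O`.

The two reactions shown share their class: either one, taken from left to right as drawn, is a cheletropic loss of sulfur dioxide from a 3-sulfolene to a diene.

The single change: the group on C4, a methyl group in the methyl member and a methoxy group in the methoxy member. In the methyl member a carbon of the group is bonded to C4; in the methoxy member an oxygen is. The rest of the account is the same for both members.

The left-hand side is one molecule, a five-membered ring holding one sulfur atom. Going round the ring: S5 with its two oxygens, C2 with the phenyl group, C3, C4, C6, and back to S5, with the ring double bond between C3 and C4.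

The right-hand side is two molecules: sulfur dioxide, which is S5 with its two oxygens, and the open-chain diene. Two bonds break, C2-S5 and C6-S5, and S5 has no carbon neighbour on the right-hand side. C2-C3 rises to a double bond. C4-C6 rises to a double bond. C3-C4 drops to a single bond. The diene chain runs C6, C4, C3, C2, with C6 a methylene end and C2 carrying the phenyl group. C2 is a stereocentre on the left-hand side, and the new C2-C3 double bond is drawn trans on the right-hand side.

C4 is itself an atom whose bonds change, as part of C3-C4 and C4-C6. The group therefore sits directly on such an atom on each side: on a ring carbon on the left-hand side, and on an inner carbon of the diene on the right-hand side. On the left-hand side, C4 has no bond to S5, and C6 stands between them.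

The four numbers rest on the structures optimised at B3LYP-D3(BJ)/def2-SVP; one definition serves both members: right-hand side less left-hand side, taken between the separate, relaxed molecules of the two sides; reaction energies are ranked with their signs, the more negative being the lower, and not ranked at 1.0 kcal/mol or less apart; gas phase and electronic energy are common to the four reaction energies.

The reaction energies at M06-2X/def2-TZVP are 13.8 kcal/mol (the methyl member) and 12.5 kcal/mol (the methoxy member): a difference of 1.3 kcal/mol, and the methoxy member lies lower.

Taken at ωB97M-V/def2-TZVP, the reaction energy is 15.5 kcal/mol in the methyl member's case and 14.2 kcal/mol in the methoxy member's; the two differ by 1.3 kcal/mol, with the methoxy member the lower.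

The difference, the methoxy member's reaction energy less the methyl member's, is itself a reaction energy: that of a formal exchange, the methoxy member's reaction run forwards and the methyl member's run backwards.

Putting ωB97M-V/def2-TZVP in place of M06-2X/def2-TZVP shifts the methyl member's reaction energy by +1.7 kcal/mol and the methoxy member's by +1.7 kcal/mol; the difference is -1.3 kcal/mol both times: unchanged to the tenth.

Within the class (438 counted pairs from 294 reactions), 0.2 kcal/mol is the median size of a difference's change, 0.9 kcal/mol that of a reaction energy's shift; in eight pairs out of ten the change is 0.5 kcal/mol or less; a lower member can be named at M06-2X/def2-TZVP in 333 pairs: at ωB97M-V/def2-TZVP the same member is lower in 314, the other in none, and the call is too close in 19; this pair is one of the pairs counted for the class.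

On a further pair from this class, no correction is applied: the difference at M06-2X/def2-TZVP is taken over at ωB97M-V/def2-TZVP, and eight times out of ten that misses by 0.5 kcal/mol or less; of the 333 ranked pairs the ranking survives in 314; one reaction energy alone shifts by 0.9 kcal/mol in the median, at least double the 0.2 kcal/mol of a difference; the counts compare one setting with the other and give no verdict on either level.

The rule holds exactly here: the difference is the same to the tenth at both settings; the ranking is the same both times: the methoxy member lies lower at M06-2X/def2-TZVP and at ωB97M-V/def2-TZVP.

How often such an estimate holds was counted on some computed cases of the class; for further cases it may hold less often.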